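`C=[CH:3][O:5][CH2:2][O:6]C`

The ring in which the bonds change holds four atoms at the saddle point, C3, O5, C2 and O6, and it belongs to the step `C=[CH:3][O:5][CH2:2][O:6]C>>[O:5]=[CH2:2].C=[CH:3][O:6]C`.

The steps classed with this one are steps that start from one molecule, taken from two public data sets and computed anew; they share one pattern of bonds with it: a carbon-oxygen bond forms, two carbon-oxygen bonds break and a carbon-oxygen single bond becomes a double bond. The sorting looks at the changing bonds and at which of them share an atom, at nothing beyond in the molecule; the members hold up to 10 non-hydrogen atoms.

The reactant `C=[CH:3][O:5][CH2:2][O:6]C` is an open chain, an acetal of formaldehyde whose two oxygen atoms carry different groups. C2 is a methylene carbon that bears two hydrogens and is bonded to both oxygen atoms, O5 and O6. O5 has C3 as its other neighbour. C3 is the inner carbon of a vinyl group: it bears one hydrogen and is double-bonded to a terminal methylene carbon. O6 has a methyl group as its other neighbour. All atoms are formally neutral as drawn.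

Three of the four carbon-oxygen single bonds of the reactant take part in the step. C3-O5 breaks and C2-O6 breaks. C3-O6 forms, a new bond between the vinyl carbon and the oxygen that carries the methyl group. C2-O5 rises to a double bond. One molecule gives two products: formaldehyde `[CH2:2]=[O:5]`, in which O5 is a carbonyl oxygen on C2, and methyl vinyl ether `C=[CH:3][O:6]C`, in which C3 bears O6 where it bore O5.

Both barriers count from the minimum at the reactant end of the path, at B3LYP-D3(BJ)/def2-SVP, with geometries and harmonic frequencies of that level, as an ideal gas at 298.15 K and 1 atm; in this class one molecule passes through the saddle point. The Gibbs free energy of activation is the electronic barrier plus the changes in zero-point energy and thermal enthalpy, plus the entropy term, which is minus the temperature times the change in entropy. This step's barrier: 70.5 kcal/mol in electronic energy, 68.5 kcal/mol in free energy; the correction is -2.0 kcal/mol. Four in five of 110 counted steps of the class show a correction from -3.4 kcal/mol to -0.9 kcal/mol, median -2.1 kcal/mol; this step's correction lies inside that range. Taking 2.1 kcal/mol off the electronic barrier of each of these steps gave the one in free energy to within 1.3 kcal/mol in at least four cases in five: the margin to keep. Here: 70.5 kcal/mol less 2.1 kcal/mol leaves 68.4 kcal/mol, against 68.5 kcal/mol computed: 0.1 kcal/mol apart, inside the margin.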